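Imagine you are the forecaster. You see the two structures, the bonds that change, the level, the medium and the question, and you see no number of the calculation. So read the drawings with care. Partner A is `O=[CH:4][OH:6]`, which bears O6, H4, C4 and H6, and partner B is `N[CH:5]=[O:9]`, which bears C5 and O9. Two bonds form, C5-H4 and O9-H6, and two break, H4-C4 and O6-H6. C4-O6 rises to a double bond, and C5-O9 drops to a single bond. At the transition state the reacting atoms form a ring of six atoms.

What would you make of that? The forecaster reasoned that H4 would move as a hydride and H6 as a proton. The forecaster expected the amino group on C5 to push its lone pair into the carbonyl. That donation should make C5 a weaker hydride acceptor than an aldehyde carbon, and it should also make O9 more basic. How high should the barrier be? The forecaster guessed the order of uncatalysed thermal transfer hydrogenations with formic acid, and it reasoned that the amide character would add somewhat to that. And the lengths? The forecaster judged the hydride transfer to be the hard part, so H4-C4 should be clearly stretched. The forecaster reasoned that O6-H6 would be only moderately stretched, with H6 already strongly bonded to O9. Finally, the forecaster reasoned that the step would be roughly thermoneutral, so the transition state should be central.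

Now open the calculation. What does the route look like? In the computed profile, the path runs in one stage. Begin with the bond that H4 leaves: the optimised path opens with an H4-C4 distance of 1.12 Å at the reactant end of the path and comes to an H4-C4 distance of 1.29 Å at the transition state. The forecast of 1.38 Å for H4-C4 came out 0.09 Å too long, which counts as a hit. Turn to the bond that H6 leaves, where the optimised structures have an O6-H6 distance of 0.99 Å at the reactant end of the path and an O6-H6 distance of 1.46 Å at the transition state. The forecast of 1.12 Å for O6-H6 came out 0.34 Å too short.

What of the two new contacts? The saddle point has a C5-H4 distance of 1.50 Å and an O9-H6 distance of 1.05 Å. Compare the other end of the path, with a C5-H4 distance of 1.12 Å at the product end of the path and an O9-H6 distance of 0.97 Å.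

Lengths are one measure of the change and bond orders are another, and by bond order is meant the Wiberg bond order in the IAO basis, by charge the IAO charge, at B3LYP-D3(BJ)/def2-SVP. On the breaking side, H4-C4 stands at 40% of its change in bond order at the transition state, and O6-H6 stands at 68% of its change in bond order. On the forming side, C5-H4 stands at 38% of its change in bond order, and O9-H6 stands at 67% of its change in bond order. At the transition state, H4-C4 is less advanced than O6-H6. Across the ring, at the transition state, C5-H4 is less advanced than O9-H6. Where does that put the saddle point on the path? The four forming and breaking bonds have made 53% of their change in bond order on average at the transition state, and the blind forecast that the transition state would be central holds: the transition state is central.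

Which way does charge pass between the two molecules? The gap from the HOMO of partner B to the LUMO of partner A at B3LYP-D3(BJ)/def2-SVP, 7.0 eV, is smaller than the gap from the HOMO of partner A to the LUMO of partner B at B3LYP-D3(BJ)/def2-SVP, 8.6 eV. At the saddle point, partner B has given up 0.03 e of charge at the transition state, and partner A has taken up 0.03 e of charge at the transition state.

So what does all this cost? Before you read any energy, note the convention: energies are given in electronic energy at ωB97M-V/def2-TZVP//B3LYP-D3(BJ)/def2-SVP in the gas phase, unless something else is named, and a barrier is counted from the complex of the two partners. Start with the bookkeeping of deformation and attraction. The 80.7 kcal/mol of electronic energy to distort partner A, the 17.9 kcal/mol of electronic energy to distort partner B and the electronic interaction energy of -73.0 kcal/mol between them add up to the barrier of 25.6 kcal/mol in electronic energy above the separated molecules at B3LYP-D3(BJ)/def2-SVP in the gas phase.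

Last comes the height itself, and you can now read it off: the calculation arrives at a barrier in electronic energy above the complex of the two partners at ωB97M-V/def2-TZVP//B3LYP-D3(BJ)/def2-SVP in the gas phase that comes to 42.1 kcal/mol. The blind forecast of 36.0 kcal/mol for the barrier in electronic energy above the complex of the two partners at ωB97M-V/def2-TZVP//B3LYP-D3(BJ)/def2-SVP in the gas phase came out 6.1 kcal/mol too low.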